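`[CH:2]#[N+:7][CH2-:1].C1CC1[N:3]=[CH2:5]`

Take C2-C5 and C1-N3, the two bonds you have to make, and find their atoms in this reaction: `[CH:2]#[N+:7][CH2-:1].C1CC1[N:3]=[CH2:5]>>C1CC1[N:3]1[CH2:1][N:7]=[CH:2][CH2:5]1`. The step drawn here, read from left to right, is a 1,3-dipolar cycloaddition of a nitrile ylide to an imine. What is the ylide here? It is a chain of three atoms: C2 carries one hydrogen and a triple bond to N7, which bears the positive charge, and C1 is a methylene end with the negative charge, joined to N7 by a single bond. And the imine? N3 bears a cyclopropyl group and a double bond to C5, a methylene end. Which end meets which? C2 bonds to C5, and C1 bonds to N3. C5-N3 drops to a single bond. The product, `[CH:2]1=[N:7][CH2:1][N:3](C2CC2)[CH2:5]1`, has a new five-membered ring with no formal charges, in which N3 now bears three single bonds and C2 a double bond to N7. Gas phase, electronic energies, barriers from the separated molecules; the geometries come from B3LYP-D3(BJ)/def2-SVP. 13.3 kcal/mol at B3LYP/def2-SVP, 6.4 kcal/mol at B3LYP-D3(BJ)/def2-SVP: this step's barrier moves by -6.9 kcal/mol between the two. Eight of ten of the 30 steps of its class computed alike show a move between -8.2 kcal/mol and -6.1 kcal/mol, with a median of -7.0 kcal/mol: this step lies inside that span. For a next step computed alike expect the barrier at B3LYP-D3(BJ)/def2-SVP within 1.2 kcal/mol of its barrier at B3LYP/def2-SVP plus the class's median: it held in eight of ten or more of these steps. On this step itself the barrier at B3LYP/def2-SVP lies 6.9 kcal/mol from the one at B3LYP-D3(BJ)/def2-SVP; the median added brings it to 6.3 kcal/mol, 0.1 kcal/mol away: within the allowance. This step is itself among the 30 steps counted.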